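`C[N:5]=[N+:7]=[N-:6].COC(=O)OC[C:3]#[CH:8]>>COC(=O)OC[c:3]1[n:5](C)[n:7][n:6][cH:8]1`

`C=C[N:5]=[N+:7]=[N-:6].COC(=O)OC[C:3]#[CH:8]>>C=C[n:5]1[n:7][n:6][cH:8][c:3]1COC(=O)OC`

The pair shown is made of two reactions of a single class: from left to right as drawn, a 1,3-dipolar cycloaddition of an azide to an alkyne each time.

Both reactions take the same terminal alkyne: C3 and C8 share the triple bond, C8 carries the hydrogen, and C3 carries a methylene linked through oxygen to a methyl carbonate. On the left-hand side of each reaction, that alkyne stands beside an azide, a chain of three nitrogens running N5, N7, N6, with N7 in the middle and N6 at the free end. On the right-hand side there is one molecule, built on a five-membered ring of three nitrogens and two carbons, a triazole. The product has two bonds that the starting materials lack, N5-C3 and N6-C8, and these close the ring. What is gone is the triple bond between C3 and C8, and with it the open azide chain. The one group that changes is the one on N5: a methyl in the methyl member, a vinyl in the vinyl member. On the left-hand side it sits on the azide nitrogen N5, an atom that takes up a new bond. On the right-hand side it sits on that same atom, now a ring nitrogen bonded to C3. So in both products, this group and the methylene carrying the carbonate stand on neighbouring ring atoms.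

Two reaction energies within 1.0 kcal/mol of each other are too close to call; otherwise the more negative one is named as the lower; one definition serves both members: right-hand side less left-hand side, taken between the separate, relaxed molecules of the two sides; neither the kind of energy nor the medium changes: each number is an electronic reaction energy in the gas phase; at neither level is a structure relaxed again: reactants and products stand as optimised at B3LYP-D3(BJ)/def2-SVP.

At M06-2X/def2-TZVP, -75.1 kcal/mol is computed as the reaction energy of the methyl member, -70.9 kcal/mol as that of the vinyl member: the methyl member is lower in reaction energy by 4.2 kcal/mol.

Taken at ωB97M-V/def2-TZVP, the reaction energy is -78.3 kcal/mol in the methyl member's case and -74.1 kcal/mol in the vinyl member's; the difference comes to 4.2 kcal/mol, and the lower value belongs to the methyl member.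

The difference, the vinyl member's reaction energy less the methyl member's, is itself a reaction energy: that of a formal exchange, the vinyl member's reaction run forwards and the methyl member's run backwards.

On going from M06-2X/def2-TZVP to ωB97M-V/def2-TZVP the reaction energy of the methyl member shifts by -3.2 kcal/mol, the one of the vinyl member by -3.2 kcal/mol; the difference is +4.2 kcal/mol both times: unchanged to the tenth.

In this class, where 420 pairs of 327 reactions are counted, a reaction energy shifts by 3.4 kcal/mol in the median, a difference by 0.2 kcal/mol (sizes only); eight in ten differences change by 0.4 kcal/mol at most; for the 291 pairs that can be ranked at M06-2X/def2-TZVP, the ranking at ωB97M-V/def2-TZVP is the same in 268, reversed in none and too close to call in 23; that count includes this pair.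

On a further pair from this class, the difference at M06-2X/def2-TZVP serves as the estimate at ωB97M-V/def2-TZVP, to within 0.4 kcal/mol eight times out of ten; of the 291 ranked pairs the ranking survives in 268; one reaction energy alone shifts by 3.4 kcal/mol in the median, at least double the 0.2 kcal/mol of a difference; whether either level is right in itself, these counts do not say.

In this pair the difference is the same to the tenth at both settings, within the rule's 0.4 kcal/mol; and the methyl member keeps the lower reaction energy from M06-2X/def2-TZVP to ωB97M-V/def2-TZVP.

How often such an estimate holds was counted on some computed cases of the class; for further cases it may hold less often.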